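`CC/[CH:7]=[S+:8]/[O-:5].FC(F)(F)[C:1]#[CH:3]`

Two bonds have to be made, C7-C1 and O5-C3, in `CC/[CH:7]=[S+:8]/[O-:5].FC(F)(F)[C:1]#[CH:3]>>CC[C@@H:7]1[S:8][O:5][CH:3]=[C:1]1C(F)(F)F`. I read the structures. C7 carries the ethyl group and is joined to S8, and S8 is joined to O5. S8 bears the formal plus charge, O5 the formal minus charge. C1 carries the trifluoromethyl group, and C3 carries a hydrogen. C7-S8, drawn double, drops to a single bond. C1-C3, a triple bond on the left, stands as a double bond on the right. Once C7-C1 and O5-C3 exist, a ring closes through C7, S8, O5, C3 and C1. That product ring has five atoms.

As drawn, from left to right, this step is a 1,3-dipolar cycloaddition of a sulfine (a thiocarbonyl oxide) to an alkyne.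

At the saddle point the reacting atoms form a ring of five atoms. That saddle point and the minima on both sides were optimised at B3LYP-D3(BJ)/def2-SVP. Every other level here is a single point on those geometries. So I have open questions. What does each other level do to the barrier? How high does the barrier stand at each level? And what is the reaction energy at each?

I fix my convention now: what follows is electronic energy at B3LYP-D3(BJ)/def2-SVP in the gas phase wherever nothing else is named, with each barrier counted from the separated molecules.

I begin with the shifts, and I keep one functional together across its two basis sets. Going from B3LYP-D3(BJ)/def2-SVP to ωB97X-D/def2-SVP//B3LYP-D3(BJ)/def2-SVP, in electronic energy in the gas phase, raises the barrier, counted from the separated molecules, by 4.5 kcal/mol. I stay with that functional and change the basis set. Going from B3LYP-D3(BJ)/def2-SVP to ωB97X-D/6-311+G(d,p)//B3LYP-D3(BJ)/def2-SVP, in electronic energy in the gas phase, raises the barrier, counted from the separated molecules, by 7.4 kcal/mol. Now I change to the remaining functional. Going from B3LYP-D3(BJ)/def2-SVP to ωB97M-V/def2-TZVP//B3LYP-D3(BJ)/def2-SVP, in electronic energy in the gas phase, raises the barrier, counted from the separated molecules, by 10.6 kcal/mol.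

Next, the barriers themselves, in the same order. I start from the geometry's own level, where the calculation arrives at a 5.6 kcal/mol barrier in electronic energy above the separated molecules at B3LYP-D3(BJ)/def2-SVP in the gas phase. The smaller basis set of the second functional comes next, with a 10.1 kcal/mol barrier in electronic energy above the separated molecules at ωB97X-D/def2-SVP//B3LYP-D3(BJ)/def2-SVP in the gas phase. Its larger basis set yields a 13.0 kcal/mol barrier in electronic energy above the separated molecules at ωB97X-D/6-311+G(d,p)//B3LYP-D3(BJ)/def2-SVP in the gas phase. I close this list with a 16.2 kcal/mol barrier in electronic energy above the separated molecules at ωB97M-V/def2-TZVP//B3LYP-D3(BJ)/def2-SVP in the gas phase.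

Now I compare the two ends of the step, the separate reactants and the ring. The geometry's own level yields a reaction energy of -74.2 kcal/mol in electronic energy between the separate, relaxed molecules of the two sides at B3LYP-D3(BJ)/def2-SVP in the gas phase. I move on to the second functional, which has a reaction energy of -78.3 kcal/mol in electronic energy between the separate, relaxed molecules of the two sides at ωB97X-D/def2-SVP//B3LYP-D3(BJ)/def2-SVP in the gas phase. With its other basis set I write down a reaction energy of -68.8 kcal/mol in electronic energy between the separate, relaxed molecules of the two sides at ωB97X-D/6-311+G(d,p)//B3LYP-D3(BJ)/def2-SVP in the gas phase. The remaining level computes a reaction energy of -60.4 kcal/mol in electronic energy between the separate, relaxed molecules of the two sides at ωB97M-V/def2-TZVP//B3LYP-D3(BJ)/def2-SVP in the gas phase.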